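`CCS/[CH:4]=[CH:8]/[CH:6]=[CH2:7].FC[CH:1]=[O:2]`

The bonds we have to make are C4-C1 and C7-O2, in the step `CCS/[CH:4]=[CH:8]/[CH:6]=[CH2:7].FC[CH:1]=[O:2]>>CCS[C@@H:4]1[CH:8]=[CH:6][CH2:7][O:2][C@H:1]1CF`. Nothing comes apart outright: C1-O2 drops to a single bond, C4-C8 drops to a single bond, C6-C7 drops to a single bond, and C8-C6 rises to a double bond. C7 is the methylene end of the diene `[CH2:7]=[CH:6]/[CH:8]=[CH:4]/SCC`, and it ends up joined to O2 of `[O:2]=[CH:1]CF`. C4 carries the ethylthio group, C1 carries the fluoromethyl group, and each keeps its substituent. With both new bonds in place a ring of six atoms closes, and the product is `CCS[C@@H]1C=CCO[C@H]1CF`.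

As drawn, from left to right, this step is a hetero-Diels-Alder reaction of a diene with a heterodienophile.

We work with one saddle point for this step, optimised together with the minima on both sides at B3LYP-D3(BJ)/def2-SVP. In the optimised saddle point the reacting atoms form a ring of six atoms, and the shape is exo. Every other level on our board is a single point on those geometries. How high does this saddle point stand above the separated molecules, and how far does that number differ from level to level? And what does each level make of the reaction energy?

Before any number we fix one convention: energies are given in electronic energy at B3LYP-D3(BJ)/def2-SVP in the gas phase and a barrier is counted from the separated molecules, unless something else is named.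

We begin with the shifts, keeping the geometry's own level as our reference and taking one functional after another, and within each one basis set after another. For the opening line on the board, from B3LYP-D3(BJ)/def2-SVP to M06-2X/6-31G(d)//B3LYP-D3(BJ)/def2-SVP the barrier, counted from the separated molecules, rises by 2.0 kcal/mol; both barriers are in electronic energy in the gas phase. With the next basis set on that functional, from B3LYP-D3(BJ)/def2-SVP to M06-2X/6-311+G(d,p)//B3LYP-D3(BJ)/def2-SVP the barrier, counted from the separated molecules, rises by 4.9 kcal/mol; both barriers are in electronic energy in the gas phase. Now we turn to the next functional: from B3LYP-D3(BJ)/def2-SVP to PBE0-D3(BJ)/def2-SVP//B3LYP-D3(BJ)/def2-SVP the barrier, counted from the separated molecules, falls by 1.4 kcal/mol; both barriers are in electronic energy in the gas phase. With its second basis set, from B3LYP-D3(BJ)/def2-SVP to PBE0-D3(BJ)/def2-TZVP//B3LYP-D3(BJ)/def2-SVP the barrier, counted from the separated molecules, rises by 3.3 kcal/mol; both barriers are in electronic energy in the gas phase. One functional remains, and here from B3LYP-D3(BJ)/def2-SVP to ωB97X-D/def2-SVP//B3LYP-D3(BJ)/def2-SVP the barrier, counted from the separated molecules, rises by 4.6 kcal/mol; both barriers are in electronic energy in the gas phase.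

Now the barriers themselves, in the same order. The geometry's own level heads the column, and the calculation gives a barrier of 18.1 kcal/mol at B3LYP-D3(BJ)/def2-SVP in the gas phase, in electronic energy, above the separated molecules. Beneath it we write a barrier of 20.1 kcal/mol at M06-2X/6-31G(d)//B3LYP-D3(BJ)/def2-SVP in the gas phase, in electronic energy, above the separated molecules. The next line carries a barrier of 23.0 kcal/mol at M06-2X/6-311+G(d,p)//B3LYP-D3(BJ)/def2-SVP in the gas phase, in electronic energy, above the separated molecules. Then comes a barrier of 16.7 kcal/mol at PBE0-D3(BJ)/def2-SVP//B3LYP-D3(BJ)/def2-SVP in the gas phase, in electronic energy, above the separated molecules. The line below holds a barrier of 21.4 kcal/mol at PBE0-D3(BJ)/def2-TZVP//B3LYP-D3(BJ)/def2-SVP in the gas phase, in electronic energy, above the separated molecules. The column closes with a barrier of 22.7 kcal/mol at ωB97X-D/def2-SVP//B3LYP-D3(BJ)/def2-SVP in the gas phase, in electronic energy, above the separated molecules.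

Now the two ends of the path, with the new ring closed. We start a second column and find a -28.2 kcal/mol reaction energy at B3LYP-D3(BJ)/def2-SVP in the gas phase, in electronic energy, between the separate, relaxed molecules of the two sides. Beneath it we write a -34.7 kcal/mol reaction energy at M06-2X/6-31G(d)//B3LYP-D3(BJ)/def2-SVP in the gas phase, in electronic energy, between the separate, relaxed molecules of the two sides. The next line carries a -29.6 kcal/mol reaction energy at M06-2X/6-311+G(d,p)//B3LYP-D3(BJ)/def2-SVP in the gas phase, in electronic energy, between the separate, relaxed molecules of the two sides. Then comes a -36.1 kcal/mol reaction energy at PBE0-D3(BJ)/def2-SVP//B3LYP-D3(BJ)/def2-SVP in the gas phase, in electronic energy, between the separate, relaxed molecules of the two sides. The line below holds a -28.6 kcal/mol reaction energy at PBE0-D3(BJ)/def2-TZVP//B3LYP-D3(BJ)/def2-SVP in the gas phase, in electronic energy, between the separate, relaxed molecules of the two sides. This column closes with a -33.1 kcal/mol reaction energy at ωB97X-D/def2-SVP//B3LYP-D3(BJ)/def2-SVP in the gas phase, in electronic energy, between the separate, relaxed molecules of the two sides.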